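Start with what sits on the reacting atoms of `C[CH:3]=[N+:8]=[N-:4].Fc1ccc(C[C:1]#[CH:5])cc1>>C[C@H:3]1[N:8]=[N:4][C:1](Cc2ccc(F)cc2)=[CH:5]1`. C3 carries a methyl group and one hydrogen, and it is joined through N8 to the end nitrogen N4. On the other molecule, C5 is the bare alkyne end with its hydrogen, and C1 carries a benzyl group whose ring bears a fluorine. As drawn, from left to right, this step is a 1,3-dipolar cycloaddition of a diazo compound to an alkyne. Partner A is `C[CH:3]=[N+:8]=[N-:4]`, which bears C3, N4 and N8, and partner B is `[CH:5]#[C:1]Cc1ccc(F)cc1`, which bears C1 and C5. Two bonds form, C3-C5 and N4-C1, and a five-membered ring closes. In the drawn product C3-N8 drops to a single bond, and the triple bond C5-C1 has become a double bond.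

From these structures the forecaster reasoned that C3 was the nucleophilic end of the diazo group. It expected the occupied orbital of partner A to meet the empty orbital of partner B, with the bigger alkyne coefficient on C5. The forecaster thought that C5 was also the more open end of the alkyne. N4 should be the less nucleophilic end, and C1 should be the less open carbon with its benzyl group. C3-C5 should therefore be further along at the transition state, and N4-C1 should remain longer. The forecaster guessed a distance for each of these two bonds. The methyl group on C3 should ease the barrier somewhat, and an alkyne with no electron-withdrawing group should keep it from being very low.

Now the transition state. The calculation locates a saddle point with a single imaginary frequency of 454i cm-1, and there the reacting atoms form a ring of five atoms. The optimised structure has C3-C5 at 2.24 Å and N4-C1 at 2.39 Å at the transition state. The forecast of 2.22 Å for C3-C5 turned out 0.02 Å too short, which counts as a hit. The forecast of 2.52 Å for N4-C1 turned out 0.13 Å too long, which counts as a hit. For comparison, the finished ring has a C3-C5 distance of 1.49 Å at the product end of the path and an N4-C1 distance of 1.44 Å.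

How far has each bond come? By bond order is meant the Wiberg bond order in the IAO basis, by charge the IAO charge, at B3LYP-D3(BJ)/def2-SVP. The two new bonds show a bond order of 0.30 for C3-C5 at the transition state and a bond order of 0.22 for N4-C1. C3-C5 has made 29% of its change in bond order, and N4-C1 has made 20% of its change in bond order. The blind forecast that C3-C5 would be further along than N4-C1 at the transition state has the numbers leaning in its favour: they put C3-C5 ahead, though not by enough on every measure for a firm call. The bonds of the starting molecules stand at a bond order of 1.32 for C3-N8 at the transition state, a bond order of 2.58 for C5-C1 and a bond order of 2.28 for N8-N4. On average the two forming bonds stand at 25% of their change in bond order, and the transition state is early. The path runs in one stage.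

Which partner gives electrons at this point? Partner A has given up 0.10 e of charge at the transition state, and partner B has taken up 0.10 e of charge at the transition state.

Energies come next. The level is ωB97M-V/def2-TZVP//B3LYP-D3(BJ)/def2-SVP in the gas phase, the energies are given in electronic energy and a barrier is counted from the complex of the two partners, unless something else is named. Bending each molecule into shape has its price, and the electronic distortion energy of partner B at B3LYP-D3(BJ)/def2-SVP in the gas phase, 8.4 kcal/mol, is smaller than that of partner A, 15.1 kcal/mol. Against that price stands an electronic interaction energy of -12.3 kcal/mol between the two distorted partners at the transition state at B3LYP-D3(BJ)/def2-SVP in the gas phase.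

How high is the climb from the complex? The calculation gives a barrier that comes to 20.2 kcal/mol above the complex of the two partners, in electronic energy at ωB97M-V/def2-TZVP//B3LYP-D3(BJ)/def2-SVP in the gas phase. The blind forecast of 14.5 kcal/mol for the barrier in electronic energy above the complex of the two partners at ωB97M-V/def2-TZVP//B3LYP-D3(BJ)/def2-SVP in the gas phase turned out 5.7 kcal/mol too low. The step ends with a -54.7 kcal/mol reaction energy between the minima at the two ends of the path, in electronic energy at ωB97M-V/def2-TZVP//B3LYP-D3(BJ)/def2-SVP in the gas phase.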